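Which bonds have to be made and which broken, as you read `CC[CH:7]=[N+:6]=[N-:8].C[C:1]#[C:9]CC#N>>CC[C@H:7]1[N:6]=[N:8][C:1](C)=[C:9]1CC#N` from left to right? As drawn, from left to right, this step is a 1,3-dipolar cycloaddition of a diazo compound to an alkyne. You need two new bonds, C7-C9 and N8-C1, and no atom leaves its partner. What does the molecule on the left bring? You see a chain of C7, N6 and N8, with the formal positive charge on N6 and the formal negative charge on N8, while C7 carries one hydrogen and an ethyl group. And the molecule on the right? Its triple bond joins C1 and C9; C1 bears a methyl group, and C9 bears a methylene group that carries the cyano group. Now compare the two sides of the arrow: C7-N6 drops to a single bond, and C9-C1 drops to a double bond. What do you get? The product is a ring of five atoms with neither formal charge left. In it, C7 is a stereocentre, bonded to N6, C9, its hydrogen and the ethyl group. One level serves throughout, B3LYP-D3(BJ)/def2-SVP, and the energies are electronic; every barrier is taken from the separated molecules; a solvent model enters by single points alone, on the geometries optimised in the gas phase. This step's barrier stands at 10.2 kcal/mol in the gas phase and at 11.5 kcal/mol in a conductor-like polarizable continuum model of toluene; that makes a shift of +1.3 kcal/mol. With 739 steps of this class counted, eight of ten shifts lie from +0.1 kcal/mol to +1.7 kcal/mol, around a median of +1.0 kcal/mol; this step, itself counted, lies within that span. If a further step of this class is in question, add 1.0 kcal/mol to its barrier in the gas phase to estimate the one in the conductor-like model of toluene, the margin being 0.9 kcal/mol, the span's greatest distance from the median; the margin takes up the spread of the shift: how near a continuum model comes to a real solvent is another matter; more than half of the median shift is margin here (0.9 kcal/mol of 1.0 kcal/mol): the direction carries to a further step, the size much less so. Taking this step as the case, 10.2 kcal/mol plus 1.0 kcal/mol is 11.2 kcal/mol; computed in the conductor-like model of toluene, the barrier is 11.5 kcal/mol; the gap, 0.3 kcal/mol, lies inside the margin; had nothing been added, 1.3 kcal/mol would lie between the two.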